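Question: for the step `C/[N:2]=[C:1](C)/[CH:7]=[C:5](/C)[O:9][C:3](=O)c1ccncc1>>C[N:2](/[C:1](C)=[CH:7]\[C:5](C)=[O:9])[C:3](=O)c1ccncc1`, which bonds are new on the product side, which are gone, and what does the step come to in energy?

The reacting carbon C3 is a carbonyl carbon that bears a pyridine ring, attached at the ring position across from the ring nitrogen, and in the reactant its remaining bond goes to O9. A methyl group sits on N2, another on C1 and a third on C5. The step drawn here, read from left to right, is a 1,5-shift of an acyl group from oxygen to nitrogen.

The reactant is an open-chain molecule built on the five-atom chain N2, C1, C7, C5, O9, with an imine at the N2 end and an enol ester at the O9 end. Neither side of the step carries a formal charge. On the product side the chain is still open, with an amide nitrogen at one end and a ketone at the other. One bond forms and one breaks: N2-C3 is the new bond, and O9-C3 is lost. N2 is doubly bonded to C1 in the reactant, and N2-C1 drops to a single bond. C1-C7 rises to a double bond. C7-C5 drops to a single bond. C5-O9 rises to a double bond, which makes O9 the ketone oxygen of the product. N2, with the acyl group on it, has three single bonds on the product side.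

Both reaction energies are taken between the reactant and the product, each at its lowest located minimum, the reactant side's energy being taken off the product side's; a single level serves throughout, B3LYP-D3(BJ)/def2-SVP in the gas phase, for geometries and harmonic frequencies too; throughout this class one molecule becomes another. The correction of this step is +0.6 kcal/mol: its reaction energy is -10.8 kcal/mol in electronic energy and -10.2 kcal/mol with zero-point energy. Zero-point energy is what vibrations hold even at absolute zero; the number of molecules stays the same, so no free motion is traded for vibration: the correction comes from vibrations that have grown stiffer or softer. For the 14,077 computed steps of whatever class in which one molecule becomes another, the largest with 26 non-hydrogen atoms, the median correction is 0.0 kcal/mol, four in five from -0.9 kcal/mol to +1.8 kcal/mol; so a step of no known class is estimated by its electronic reaction energy unchanged, with 1.8 kcal/mol as the margin. In this one class 156 steps are counted: median correction +0.8 kcal/mol, four fifths of them between +0.3 kcal/mol and +1.3 kcal/mol; the step told here stands inside that range. For a further step of the class: add 0.8 kcal/mol to its electronic reaction energy to obtain the one with zero-point energy; margin 0.5 kcal/mol, that range's farthest reach from its median; both margins are on the correction between the two kinds of energy, neither on the level's own error. Here the rule by the count of molecules leaves -10.8 kcal/mol as it stands, and the calculation gives -10.2 kcal/mol: a gap of 0.6 kcal/mol, inside that rule's margin of 1.8 kcal/mol. With the class's median instead, -10.8 kcal/mol plus 0.8 kcal/mol makes -10.0 kcal/mol, 0.2 kcal/mol away from the computed -10.2 kcal/mol, inside the class's margin of 0.5 kcal/mol; here the class's rule comes nearer.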